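The forecaster saw the drawn structures, the bonds that change and what was asked, and it saw no number from the calculation. On the page the reaction is `c1ccc([C:5]#[N+:9][CH2-:2])cc1.COC(=O)OC[C:1]#[CH:4]>>COC(=O)OC[C:1]1=[CH:4][CH2:2][N:9]=[C:5]1c1ccccc1`. As drawn, from left to right, this step is a 1,3-dipolar cycloaddition of a nitrile ylide to an alkyne. Partner A is `[CH2-:2][N+:9]#[C:5]c1ccccc1`, which bears C2, C5 and N9, and partner B is `[CH:4]#[C:1]COC(=O)OC`, which bears C1 and C4.

Reading the drawing as a chemist would, N9 sits between two carbons. C2 is the methylene carbon with the formal negative charge, and C5 carries the phenyl ring. C1 is the inner alkyne carbon and bears the methylene group that leads to the carbonate. C4 is the terminal alkyne carbon. Two bonds form, C5-C1 and C2-C4. The product has a five-membered ring with the phenyl group on its imine carbon.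

The forecaster reasoned that partner A should be a very reactive dipole with a strongly nucleophilic C2, but was probably wrong to single out C2, as the more nucleophilic end of such an ylide is usually the nitrile carbon, C5. The forecaster judged partner B to be an essentially unactivated alkyne. It expected the filled orbital of the ylide to donate into the empty orbital of the alkyne. The forecaster reasoned that the dipole should need little distortion and the alkyne only slight bending, so it guessed a figure for the barrier. The forecaster reasoned that the largest orbital coefficient should lie on C2 (probably a mistake, as that filled orbital is usually largest on C5) and that C4 should be the more accessible alkyne end, so it expected a shorter C2-C4 contact and a longer C5-C1 contact. It also expected an early transition state, with both forming bonds still long and the alkyne still close to linear.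

Now to the computed picture. The level is ωB97M-V/def2-TZVP//B3LYP-D3(BJ)/def2-SVP in the gas phase, the energies are given in electronic energy and a barrier is counted from the separated molecules, unless something else is named. How high is the climb? In the calculation, level after level on the same structures (the saddle point and the minima on both sides, from B3LYP-D3(BJ)/def2-SVP), the barrier in electronic energy above the separated molecules in the gas phase reads 2.9 kcal/mol at B3LYP-D3(BJ)/def2-TZVP, 4.2 kcal/mol at ωB97X-D/6-311+G(d,p) and 4.0 kcal/mol at ωB97M-V/def2-TZVP. The blind forecast of 10.0 kcal/mol for the barrier in electronic energy above the separated molecules at ωB97M-V/def2-TZVP//B3LYP-D3(BJ)/def2-SVP in the gas phase came out 6.0 kcal/mol too high. Over the whole step the same structures give a reaction energy of -98.1 kcal/mol at ωB97M-V/def2-TZVP//B3LYP-D3(BJ)/def2-SVP in the gas phase, in electronic energy, between the separate, relaxed molecules of the two sides.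

Next comes the price of getting the partners into shape. The electronic distortion energy of partner B at B3LYP-D3(BJ)/def2-SVP in the gas phase, 7.1 kcal/mol, is smaller than that of partner A, 10.1 kcal/mol. Against that price stands an electronic interaction energy of -17.0 kcal/mol between the two distorted partners at the transition state at B3LYP-D3(BJ)/def2-SVP in the gas phase. On the frontier orbitals, the gap from the HOMO of partner B to the LUMO of partner A at B3LYP-D3(BJ)/def2-SVP, 6.1 eV, is larger than the gap from the HOMO of partner A to the LUMO of partner B at B3LYP-D3(BJ)/def2-SVP, 5.7 eV.

Then the two new contacts, one at a time. The optimised saddle point has C5-C1 measuring 2.45 Å at the transition state. The forecast of 2.60 Å for C5-C1 came out 0.15 Å too long, which counts as a hit. The other contact is C2-C4 measuring 2.49 Å. The forecast of 2.25 Å for C2-C4 came out 0.24 Å too short. For scale, the finished ring has C5-C1 measuring 1.49 Å at the product end of the path and C2-C4 measuring 1.50 Å.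

How far has the electron density moved by the saddle point? Charges are IAO charges and bond orders are Wiberg bond orders in the IAO basis, at B3LYP-D3(BJ)/def2-SVP. Between the molecules, partner A has given up 0.13 e of charge at the transition state, and partner B has taken up 0.13 e of charge at the transition state. The new contacts carry a C5-C1 bond order of 0.19 at the transition state and a C2-C4 bond order of 0.21. Inside the partners the calculation has a C1-C4 bond order of 2.65 and a C2-N9 bond order of 1.47. The two forming bonds have made 19% of their change in bond order on average. The blind forecast that the transition state would be early holds: this is an early transition state.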